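The case is a formimidate ester whose oxygen carries a tertiary carbon with two methyl groups and a cyano group; the labelled reaction is `[H]/[N:2]=[CH:1]/[O:8][C:5](C)(C#N)[CH3:4]>>C[C:5](C#N)=[CH2:4].[NH2:2][CH:1]=[O:8]`. As drawn, it splits into methacrylonitrile and formamide. N2-H4 forms, while C4-H4 and C5-O8 break, and the reacting atoms form a ring of six atoms at the transition state. In the calculation, at the product end of the path the product molecules lie side by side in one complex.

The Wiberg bond orders (IAO basis, at B3LYP-D3(BJ)/def2-SVP) of the bonds that change, each at the reactant end of the path, at the transition state and at the product end: N2-H4 0.01, 0.38, 0.89; C4-H4 0.94, 0.50, 0.00; C5-O8 0.89, 0.37, 0.00; C5-C4 0.99, 1.28, 1.85; C1-O8 1.09, 1.40, 1.74; N2-C1 1.87, 1.55, 1.25. C5-O8 joins the ester oxygen to the tertiary carbon, and N2-H4 joins the imine nitrogen to a hydrogen that starts on a methyl group; at the transition state C5-O8, which breaks, has gone through 58% of its change in bond order, the most among the bonds that form or break, and N2-H4, which forms, through 41%, the least. C4-H4 is the bond of that methyl group to the hydrogen, and N2-H4 and C4-H4 make up 51% and 48% of the stretching of the three forming and breaking bonds in the transition state's imaginary mode (1249i cm-1): the largest shares.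

In e, and once more in the order reactant end of the path, transition state, product end, the named atoms bear these IAO charges, at B3LYP-D3(BJ)/def2-SVP: H4 0.16, 0.23, 0.27; C4 -0.40, -0.44, -0.27; C5 0.22, 0.19, 0.00; O8 -0.33, -0.45, -0.47; C1 0.23, 0.28, 0.32; N2 -0.50, -0.47, -0.47. O8 is the oxygen that bridges the formimidoyl carbon and the tertiary carbon in the reactant and stands as the carbonyl oxygen in formamide; the largest shift toward negative charge among the named atoms on the way to the transition state is O8's: 0.12 e. Summed without regard to sign, the charge on the named atoms is larger at the transition state than at either end of the path. Added up over the changing bonds that end at one atom, the Wiberg orders at the reactant end of the path, at the transition state and at the product end come to: O8 (C5-O8 and C1-O8): 1.98, 1.77, 1.74, at the transition state neither lowest nor highest by as much as 0.10. For the passage of H4 to the nitrogen and the release of the alkene, the computed path shows a barrier in electronic energy above the minimum at the reactant end of the path at ωB97M-V/def2-TZVP//B3LYP-D3(BJ)/def2-SVP in the gas phase that comes to 44.2 kcal/mol.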